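The forecaster thought at once of a cyclic group transfer of the ene type. I will retell that reasoning, then check it item by item.

The structures come before anything else. Partner A is `[H]/N=C/[N:9]([CH3:1])[CH:5]=O`, which bears C1, C5, H1 and N9, and partner B is `[CH2:2]=[CH2:8]`, which bears C2 and C8. The whole step is `[CH2:2]=[CH2:8].[H]/N=C/[N:9]([CH:5]=O)[CH3:1]>>[H]/N=C/[N:9]=[CH2:1].O=[CH:5][CH2:8][CH3:2]`. Two bonds form, C2-H1 and C8-C5. Two bonds break, H1-C1 and C5-N9. The products are `[H]/N=C/N=C` and `CCC=O`. The reacting atoms close a ring of six atoms.

Now the forecast. The forecaster reasoned that the nitrogen lone pair strengthens the bond from the formyl carbon to nitrogen. It thought that this bond would be hard to cleave. The forecaster judged the methyl hydrogen to be unactivated apart from that same lone pair. In the forecaster's view the alkene would be an unpolarised and poor partner for such a transfer. The forecaster concluded that the barrier should stand well above that of a polar ene reaction. It reasoned that the step should be roughly thermoneutral, so that the cost would be almost wholly one of reorganisation.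

On geometry, the forecaster expected the new carbon-carbon bond to run ahead. It expected the bond from the formyl carbon to nitrogen to be strongly stretched at the saddle point. The hydrogen transfer should trail, the forecaster thought, with the hydrogen still closer to its methyl carbon and that bond stretched only moderately. The forecaster assumed that making and breaking would each be about midway, so the saddle point would sit centrally on the path.

That is the forecast. I move on to the calculation.

I start with the hydrogen. The optimised reactant has H1-C1 measuring 1.10 Å at the reactant end of the path. At the top of the path I find H1-C1 measuring 1.76 Å at the transition state. On this distance, the forecast of 1.35 Å for H1-C1 is 0.41 Å shorter than the calculated value.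

Where has the hydrogen gone? The saddle point shows C2-H1 measuring 1.18 Å, against C2-H1 measuring 1.10 Å at the product end of the path. The forecast that the hydrogen would still be closer to its methyl carbon does not hold.

Next the amide bond. It begins with C5-N9 measuring 1.38 Å at the reactant end of the path. The computed saddle point has C5-N9 measuring 1.47 Å at the transition state. The forecast of 2.05 Å for C5-N9 is 0.58 Å longer than the calculated value.

The carbon-carbon contact is the remaining one. Here the structure gives C8-C5 measuring 2.10 Å.

Lengths are one measure. I want a second. A convention is needed: by bond order is meant the Wiberg bond order in the IAO basis, by charge the IAO charge, at B3LYP-D3(BJ)/def2-SVP. For the hydrogen pair, H1-C1 has covered 80% of the way to its product bond order at the transition state, and C2-H1 has covered 79% of the way to its product bond order. For the heavy-atom pair, C8-C5 has covered 40% of the way to its product bond order, and C5-N9 has covered 21% of the way to its product bond order. The forecast that the new carbon-carbon bond would run ahead and the hydrogen transfer would trail does not hold: the hydrogen transfer leads. As for sequence, along the path H1-C1 and C2-H1 change together, and along the path C5-N9 lags behind C8-C5.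

How far along is the whole set? Over all of them, the four forming and breaking bonds have made 55% of their change in bond order on average at the transition state. As to where the saddle point lies, the blind forecast that the transition state would be central holds: the saddle point is central.

Now the energies. The convention: energies are given in electronic energy at M06-2X/def2-TZVP//B3LYP-D3(BJ)/def2-SVP in the gas phase, unless something else is named, and a barrier is counted from the complex of the two partners. The two ends of the path are separated by a reaction energy of 13.6 kcal/mol in electronic energy between the minima at the two ends of the path at M06-2X/def2-TZVP//B3LYP-D3(BJ)/def2-SVP in the gas phase. At this level, and between these minima, the step is more uphill than the roughly thermoneutral one that was forecast. I also want to know what the deformation costs. The 78.0 kcal/mol of electronic energy to distort partner A, the 27.0 kcal/mol of electronic energy to distort partner B and the electronic interaction energy of -56.2 kcal/mol between them add up to the barrier of 48.8 kcal/mol in electronic energy above the separated molecules at B3LYP-D3(BJ)/def2-SVP in the gas phase.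

The climb is what remains. One other functional yields a 59.5 kcal/mol barrier in electronic energy above the complex of the two partners at ωB97M-V/def2-TZVP//B3LYP-D3(BJ)/def2-SVP in the gas phase. The reference calculation arrives at a 57.7 kcal/mol barrier in electronic energy above the complex of the two partners at M06-2X/def2-TZVP//B3LYP-D3(BJ)/def2-SVP in the gas phase. For this height, the blind forecast of 48.0 kcal/mol for the barrier in electronic energy above the complex of the two partners at M06-2X/def2-TZVP//B3LYP-D3(BJ)/def2-SVP in the gas phase lies 9.7 kcal/mol under the calculated value.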